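Question: for the addition of `N[C:1](=[O:3])O` to `C/[CH:9]=[CH:2]\N` that gives `CC1OC(N)(O)C1N`, describe the step from its structures and state the computed barrier at each level of theory applied to it.

Answer: at the saddle point the reacting atoms C1, O3, C9 and C2 form a ring of four atoms, and every bond that changes lies in it. The labelled reaction is `N[C:1](O)=[O:3].C/[CH:9]=[CH:2]\N>>C[CH:9]1[O:3][C:1](N)(O)[CH:2]1N`. In the reactants C1 is the carbonyl carbon, bearing an amino group and a hydroxyl group, and O3 is its doubly bonded oxygen. C9 and C2 are the two alkene carbons of the other molecule. C9 carries the methyl group and C2 carries the amino group. C2-C1 forms and C9-O3 forms. C2-C9 drops to a single bond, and C1-O3 drops to a single bond as well. The product as drawn is an oxetane in which C1 keeps both its amino group and its hydroxyl group.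

How high does the saddle point lie above the two separated molecules, and how does that number differ from one level to another? One convention is needed for what comes next: energies are given in electronic energy at B3LYP-D3(BJ)/def2-SVP in the gas phase, unless something else is named, and a barrier is counted from the separated molecules. The saddle point and the minima on both sides were optimised at B3LYP-D3(BJ)/def2-SVP, and every other level is a single point on those geometries. For this step the calculation finds a barrier of 63.5 kcal/mol in electronic energy above the separated molecules at B3LYP-D3(BJ)/def2-SVP in the gas phase.

What does the dispersion term contribute? With the term left out, the result is a barrier of 69.5 kcal/mol in electronic energy above the separated molecules at B3LYP/def2-SVP//B3LYP-D3(BJ)/def2-SVP in the gas phase. Here, at B3LYP-D3(BJ)/def2-SVP, in electronic energy, the D3(BJ) dispersion term lowers the barrier, counted from the separated molecules, by 6.0 kcal/mol.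

What do the two levels with the triple-zeta basis set give? One of them yields a barrier of 67.0 kcal/mol in electronic energy above the separated molecules at M06-2X/def2-TZVP//B3LYP-D3(BJ)/def2-SVP in the gas phase. As a shift, set against B3LYP-D3(BJ)/def2-SVP, M06-2X/def2-TZVP//B3LYP-D3(BJ)/def2-SVP raises the barrier, counted from the separated molecules, by 3.5 kcal/mol, both in electronic energy in the gas phase. The other returns a barrier of 65.3 kcal/mol in electronic energy above the separated molecules at ωB97M-V/def2-TZVP//B3LYP-D3(BJ)/def2-SVP in the gas phase. For this last level, set against B3LYP-D3(BJ)/def2-SVP, ωB97M-V/def2-TZVP//B3LYP-D3(BJ)/def2-SVP raises the barrier, counted from the separated molecules, by 1.8 kcal/mol, both in electronic energy in the gas phase.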